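`c1ccc(-[n:8]2[n:4][n:3][c:6](-c3ccncc3)[n:7]2)cc1`

How high is the barrier for this step, and how far does the number differ from one level of theory to another?

Two bonds have to break, C6-N3 and N8-N4, in `c1ccc(-[n:8]2[n:4][n:3][c:6](-c3ccncc3)[n:7]2)cc1>>c1ccc([N-:8][N+:7]#[C:6]c2ccncc2)cc1.[N:4]#[N:3]`. Start by reading the reactant. Its five-membered ring runs through N8, N4, N3, C6 and N7. N8 carries a phenyl ring and C6 carries a pyridine ring. Breaking the two bonds sets N4 and N3 free as `N#N`, a molecule drawn with a triple bond. The rest of the ring opens into `[C:6](#[N+:7][N-:8]c1ccccc1)c1ccncc1`. In that structure N8 bears a formal negative charge, N7 bears a formal positive charge, and C6 and N7 are drawn with a triple bond. The step drawn here, read from left to right, is a loss of dinitrogen from a 2,5-disubstituted tetrazole to a nitrile imine.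

The saddle point and the minima on both sides were optimised at B3LYP-D3(BJ)/def2-SVP, and every other level here is a single point on those geometries. How high does the saddle point stand above the reactant? How far does that number differ from level to level? And what separates the two sides of the reaction?

For the numbers, what follows is electronic energy at B3LYP-D3(BJ)/def2-SVP in the gas phase wherever nothing else is named, with each barrier counted from the reactant at its lowest located minimum. The calculation finds a barrier of 38.6 kcal/mol in electronic energy above the reactant at its lowest located minimum at B3LYP-D3(BJ)/def2-SVP in the gas phase. Now take the other levels by name. The geometry's own level with its dispersion term removed has a barrier of 38.4 kcal/mol in electronic energy above the reactant at its lowest located minimum at B3LYP/def2-SVP//B3LYP-D3(BJ)/def2-SVP in the gas phase. Another functional and another basis set come next, with a barrier of 48.5 kcal/mol in electronic energy above the reactant at its lowest located minimum at M06-2X/6-31G(d)//B3LYP-D3(BJ)/def2-SVP in the gas phase. Then one functional appears with two basis sets, giving a barrier of 46.9 kcal/mol in electronic energy above the reactant at its lowest located minimum at ωB97X-D/6-311+G(d,p)//B3LYP-D3(BJ)/def2-SVP in the gas phase and a barrier of 47.2 kcal/mol in electronic energy above the reactant at its lowest located minimum at ωB97X-D/def2-TZVP//B3LYP-D3(BJ)/def2-SVP in the gas phase. The series closes with a barrier of 47.6 kcal/mol in electronic energy above the reactant at its lowest located minimum at ωB97M-V/def2-TZVP//B3LYP-D3(BJ)/def2-SVP in the gas phase.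

Now the two ends of the step, in the same order of levels. The computed starting value is a reaction energy in electronic energy between the separate, relaxed molecules of the two sides at B3LYP-D3(BJ)/def2-SVP in the gas phase that comes to 21.6 kcal/mol, and beside it stands a reaction energy in electronic energy between the separate, relaxed molecules of the two sides at B3LYP/def2-SVP//B3LYP-D3(BJ)/def2-SVP in the gas phase that comes to 17.3 kcal/mol. Next comes a reaction energy in electronic energy between the separate, relaxed molecules of the two sides at M06-2X/6-31G(d)//B3LYP-D3(BJ)/def2-SVP in the gas phase that comes to 25.9 kcal/mol. The pair with two basis sets has a reaction energy in electronic energy between the separate, relaxed molecules of the two sides at ωB97X-D/6-311+G(d,p)//B3LYP-D3(BJ)/def2-SVP in the gas phase that comes to 24.1 kcal/mol and a reaction energy in electronic energy between the separate, relaxed molecules of the two sides at ωB97X-D/def2-TZVP//B3LYP-D3(BJ)/def2-SVP in the gas phase that comes to 22.5 kcal/mol. The series ends on a reaction energy in electronic energy between the separate, relaxed molecules of the two sides at ωB97M-V/def2-TZVP//B3LYP-D3(BJ)/def2-SVP in the gas phase that comes to 23.7 kcal/mol.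

How far does each barrier lie from the one at the geometry's own level? The dispersion term is the place to begin: at B3LYP-D3(BJ)/def2-SVP, in electronic energy, the D3(BJ) dispersion term moves the barrier, counted from the reactant at its lowest located minimum, by 0.2 kcal/mol, which counts as about the same. Going on through the levels, set against B3LYP-D3(BJ)/def2-SVP, M06-2X/6-31G(d)//B3LYP-D3(BJ)/def2-SVP raises the barrier, counted from the reactant at its lowest located minimum, by 9.9 kcal/mol, both in electronic energy in the gas phase. For the first basis set of the pair, set against B3LYP-D3(BJ)/def2-SVP, ωB97X-D/6-311+G(d,p)//B3LYP-D3(BJ)/def2-SVP raises the barrier, counted from the reactant at its lowest located minimum, by 8.3 kcal/mol, both in electronic energy in the gas phase. For the second, set against B3LYP-D3(BJ)/def2-SVP, ωB97X-D/def2-TZVP//B3LYP-D3(BJ)/def2-SVP raises the barrier, counted from the reactant at its lowest located minimum, by 8.7 kcal/mol, both in electronic energy in the gas phase. The remaining level completes the series: set against B3LYP-D3(BJ)/def2-SVP, ωB97M-V/def2-TZVP//B3LYP-D3(BJ)/def2-SVP raises the barrier, counted from the reactant at its lowest located minimum, by 9.0 kcal/mol, both in electronic energy in the gas phase.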